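Which carbon of the alkene ends up bonded to the nitrogen that carries the ester group?

Start from the two molecules, the azide `COC(=O)[N:2]=[N+:6]=[N-:4]` and the alkene `N#CC[CH:1]=[CH2:3]`. The azide is a chain of three nitrogens: N2 carries the ester group, N6 stands in the middle with a formal positive charge, and N4 is the end atom with a formal negative charge. The alkene has two different ends: C1 carries the arm with the cyano group, and C3 is a methylene end. Each nitrogen end of the azide bonds to one alkene carbon, so a ring of five atoms closes, and there are two ways to pair the ends.

One pairing is the substituted carbon at substituted nitrogen path, `COC(=O)[N:2]=[N+:6]=[N-:4].N#CC[CH:1]=[CH2:3]>>COC(=O)[N:2]1[N:6]=[N:4][CH2:3][C@@H:1]1CC#N`: N2-C1 and N4-C3 form, and the product is `COC(=O)N1N=NC[C@@H]1CC#N`. The other is the substituted carbon at terminal nitrogen path, `COC(=O)[N:2]=[N+:6]=[N-:4].N#CC[CH:1]=[CH2:3]>>COC(=O)[N:2]1[N:6]=[N:4][C@H:1](CC#N)[CH2:3]1`: N2-C3 and N4-C1 form, and the product is `COC(=O)[N:2]1[CH2:3][C@@H:1](CC#N)[N:4]=[N:6]1`. On both paths N2-N6 drops to a single bond, and C1-C3 drops to a single bond. The cyano arm stands on the ring carbon next to N2 in one product and on the ring carbon next to N4 in the other.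

Open points for later: how high is the barrier on each path, and how far apart are the two? How even are the two new bonds at each transition state? Where does the charge sit on the atoms that bond?

Note for the numbers below: charges are IAO charges and bond orders are Wiberg bond orders in the IAO basis, at B3LYP-D3(BJ)/def2-SVP. At the saddle point the reacting atoms form a ring of five atoms on each path, and the transition state is early in both paths. On the progress of the bonding, the two paths are about the same in the mean share of their change in bond order that the two forming bonds have made and the charge on N2, all at the transition state.

Now the barriers. The setting, unless another is named: electronic energy, ωB97M-V/def2-TZVP//B3LYP-D3(BJ)/def2-SVP, the gas phase; a barrier is measured from the separated molecules. Across the fork, from the substituted carbon at terminal nitrogen path to the substituted carbon at substituted nitrogen path the barrier in electronic energy above the separated molecules at ωB97M-V/def2-TZVP//B3LYP-D3(BJ)/def2-SVP in the gas phase goes down by 1.2 kcal/mol, from 20.3 kcal/mol to 19.1 kcal/mol. In the calculation, the substituted carbon at substituted nitrogen path is favoured over the substituted carbon at terminal nitrogen path, of the paths computed.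

And the products? The reaction energy in electronic energy between the separate, relaxed molecules of the two sides at ωB97M-V/def2-TZVP//B3LYP-D3(BJ)/def2-SVP in the gas phase on the substituted carbon at terminal nitrogen path, -31.0 kcal/mol, and that on the substituted carbon at substituted nitrogen path, -32.0 kcal/mol, are about the same.

Now the transition states side by side. How even are the two new bonds? The synchronicity at the transition state of the substituted carbon at substituted nitrogen path, 0.91, is smaller than that at the transition state of the substituted carbon at terminal nitrogen path, 0.98. What about the end nitrogen? The charge on N4 at the transition state of the substituted carbon at substituted nitrogen path, -0.10 e, is more positive than that at the transition state of the substituted carbon at terminal nitrogen path, -0.13 e. The alkene carbons carry -0.06 e on C1 at the transition state of the substituted carbon at substituted nitrogen path and -0.30 e on C3. On the other pairing they carry -0.14 e on C1 at the transition state of the substituted carbon at terminal nitrogen path and -0.23 e on C3.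

And the barriers at the geometry's own level? The barrier in electronic energy above the separated molecules at B3LYP-D3(BJ)/def2-SVP in the gas phase on the substituted carbon at terminal nitrogen path, 13.0 kcal/mol, is higher than that on the substituted carbon at substituted nitrogen path, 11.7 kcal/mol.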